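A ring of six atoms carries the bond changes at the saddle point of this step: `N#Cc1ccc(/[CH:1]=[CH:6]\[CH2:2][O:9][C:5]#[N:3])cc1>>N#Cc1ccc([C@@H:1]([N:3]=[C:5]=[O:9])[CH:6]=[CH2:2])cc1`. Going round it one meets C1, C6, C2, O9, C5 and N3.

What do the drawn structures demand of that ring? The aryl ring with its cyano group stands on C1 on both sides of the arrow. The reactant holds C1 and C6 in a double bond and has C2 as a methylene group bonded to O9. O9 is bonded to C5, which carries a triple bond to N3. In the product, N3 is bonded to C1. So N3-C1 forms and O9-C2 breaks. C6-C1 drops to a single bond, while C2-C6 and C5-O9 each rise to a double bond. N3-C5 is drawn triple in the reactant and double in the product.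

As drawn, from left to right, this step is a [3,3]-sigmatropic rearrangement of an allylic cyanate or thiocyanate to an isocyanate or isothiocyanate.

Where do the structures come from? The saddle point and the minima on both sides were optimised at B3LYP-D3(BJ)/def2-SVP in the gas phase, and each other level named here is a single point on those structures.

How high is the barrier at the level of the geometry? Energies are given in electronic energy at B3LYP-D3(BJ)/def2-SVP in the gas phase and a barrier is counted from the reactant at its lowest located minimum, unless something else is named. The calculation gives a 15.0 kcal/mol barrier in electronic energy above the reactant at its lowest located minimum at B3LYP-D3(BJ)/def2-SVP in the gas phase.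

What do the single points give for the barrier? One of them gives a 22.0 kcal/mol barrier in electronic energy above the reactant at its lowest located minimum at M06-2X/6-311+G(d,p)//B3LYP-D3(BJ)/def2-SVP in the gas phase. A second gives a 23.5 kcal/mol barrier in electronic energy above the reactant at its lowest located minimum at M06-2X/6-31G(d)//B3LYP-D3(BJ)/def2-SVP in the gas phase. A third gives a 19.8 kcal/mol barrier in electronic energy above the reactant at its lowest located minimum at ωB97M-V/def2-TZVP//B3LYP-D3(BJ)/def2-SVP in the gas phase.

What energy separates the two ends of the step? The level of the geometry has a reaction energy of -27.8 kcal/mol in electronic energy between the reactant and the product, each at its lowest located minimum at B3LYP-D3(BJ)/def2-SVP in the gas phase. The next entry is a reaction energy of -23.8 kcal/mol in electronic energy between the reactant and the product, each at its lowest located minimum at M06-2X/6-311+G(d,p)//B3LYP-D3(BJ)/def2-SVP in the gas phase. After it stands a reaction energy of -22.4 kcal/mol in electronic energy between the reactant and the product, each at its lowest located minimum at M06-2X/6-31G(d)//B3LYP-D3(BJ)/def2-SVP in the gas phase. The remaining single point has a reaction energy of -25.4 kcal/mol in electronic energy between the reactant and the product, each at its lowest located minimum at ωB97M-V/def2-TZVP//B3LYP-D3(BJ)/def2-SVP in the gas phase.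

How far does each barrier lie from the one at the level of the geometry? Take the levels in the same order. With B3LYP-D3(BJ)/def2-SVP as the reference, M06-2X/6-311+G(d,p)//B3LYP-D3(BJ)/def2-SVP gives a barrier, counted from the reactant at its lowest located minimum, that is 7.0 kcal/mol higher, in electronic energy in the gas phase. Next, with B3LYP-D3(BJ)/def2-SVP as the reference, M06-2X/6-31G(d)//B3LYP-D3(BJ)/def2-SVP gives a barrier, counted from the reactant at its lowest located minimum, that is 8.5 kcal/mol higher, in electronic energy in the gas phase. Then, with B3LYP-D3(BJ)/def2-SVP as the reference, ωB97M-V/def2-TZVP//B3LYP-D3(BJ)/def2-SVP gives a barrier, counted from the reactant at its lowest located minimum, that is 4.8 kcal/mol higher, in electronic energy in the gas phase.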